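At the reactant end of the path, before any bond has started to change, two molecules are present and still unjoined, and the whole step is drawn as `C/[N+:4]([CH2-:2])=[CH:8]/C#N.C[CH:6]=[CH2:3]>>C[N:4]1[CH2:2][CH2:3][C@H:6](C)[C@H:8]1C#N`.

As drawn, from left to right, this step is a 1,3-dipolar cycloaddition of an azomethine ylide to an alkene.

The ylide supplies a chain of three atoms: C2, N4 and C8. C2 is a methylene end with two hydrogens and a formal negative charge. N4 carries a methyl group and a formal positive charge. C8 is joined to N4 by a double bond and carries one hydrogen and a cyano group. The two formal charges cancel, and the ylide is neutral overall. The alkene is propene. C3 is its terminal methylene carbon, with two hydrogens, and C6 is its inner carbon, with one hydrogen and a methyl group.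

Each end of the chain meets one alkene carbon, and there are two ways of pairing them. The pairing drawn here joins the two substituted carbons to each other and the two methylene ends to each other. C8-C6 forms between the carbon bearing the cyano group and the carbon bearing the methyl group. C2-C3 forms between the two carbons that carry only hydrogens. Neither new bond involves N4, which stands between C2 and C8 on both sides of the arrow. C6-C3 drops to a single bond, and so does N4-C8. No bond breaks as drawn and no atom is lost: every atom of the two molecules reappears in the product.

The product is one saturated ring of five atoms, with N4, C2, C3, C6 and C8 in that order around it. N4 still bears its methyl group and now holds no formal charge. C2 and C3 are neighbouring methylene groups. C6 bears the methyl group and one hydrogen, and C8 bears the cyano group and one hydrogen. C6 and C8 are neighbours in the ring, each with four different groups, and the product is drawn with a defined configuration at both. The cyano group stands on the ring carbon next to N4, and the methyl group on the ring carbon next to C3. The transition state of this step has the endo shape.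

Energies are electronic, at B3LYP-D3(BJ)/def2-SVP in the gas phase, counted from the complex of the two partners; how far a bond has come means the share made of its change in Wiberg bond order between the path's two ends. 6.9 kcal/mol up to the saddle point, -51.4 kcal/mol from end to end of the path. The saddle point has C8-C6 at 2.51 Å (bond order 0.24) and C2-C3 at 2.29 Å (bond order 0.33). At the saddle point the two forming bonds have come 28% of their way on the mean; its class, 258 steps computed alike, has a median of 27%, with eight of ten from 20% to 30%: this step lies inside that span. Halved at the median of their reaction energies, -43.0 kcal/mol, these steps show a median of 26% at the saddle points of the more downhill half and of 27% in the other half: within a point of each other: in this class the two halves do not part; this step is of the more downhill half. Its class beside two others computed alike, in the order of their median reaction energies; each gives that median and the median of how far the bonds have come at the saddle points: this step's class, 258 steps: -43.0 kcal/mol, 27%; a propargyl Claisen-type [3,3]-sigmatropic rearrangement to an allene, 120 steps: -24.9 kcal/mol, 38%; an electrocyclic ring opening of a cyclobutene, 210 steps: -9.5 kcal/mol, 45%. Within 7 points of the median of this step's class: there lie eight of ten or more of its steps, and so much a next step of the class has to allow for. On the same geometries the more reliable ωB97M-V/def2-TZVP puts this step's reaction energy about 7 kcal/mol lower than B3LYP-D3(BJ)/def2-SVP does, which would make it about -58 kcal/mol. At ωB97M-V/def2-TZVP the median reaction energy for this step's class would be about -52 kcal/mol in place of -43.0 kcal/mol.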